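`F[C:3]1=[CH:8][C@H:7]2O[C@@H:4]1[CH:1]=[CH:6]2>>F[C:3]#[CH:8].o1[cH:7][cH:6][cH:1][cH:4]1`

`C[Si](C)(C)C[C:3]1=[CH:8][C@H:7]2O[C@@H:4]1[CH:1]=[CH:6]2>>C[Si](C)(C)C[C:3]#[CH:8].o1[cH:7][cH:6][cH:1][cH:4]1`

As drawn, from left to right, either reaction is a retro-Diels-Alder loss of an alkyne from a 7-oxanorbornadiene to a furan.

What stays the same in both reactions is the bicyclic core and every bond that changes within it. In the fluoro member and the (trimethylsilyl)methyl member alike, the reactant is a six-membered carbon ring spanned by one oxygen bridge. The bridgehead carbons C4 and C7 each carry that oxygen, and two two-carbon bridges link them: one holds the double bond C3-C8, the other the double bond C6-C1. In the step as drawn, C7-C8 and C4-C3 break, and no new bond forms between atoms that were apart. C3-C8 rises to a triple bond. Within the remaining ring, C6-C1 drops to a single bond, while C7-C6 and C1-C4 each rise to a double bond. The oxygen stays on C4 and C7, and the furan is the same molecule from both members. The one group that is changed sits on C3, itself an atom that loses a bond: a fluorine atom in the fluoro member, and in the (trimethylsilyl)methyl member a (trimethylsilyl)methyl group, attached through its methylene carbon. That group stays on C3 in the alkyne, the second product, and C8 carries hydrogen at its other end.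

A gap is called only where it is larger than 1.0 kcal/mol; the kind of energy and the medium stay the same throughout: electronic energy, in the gas phase; both members' barriers are counted from the reactant at its lowest located minimum; each structure is the one optimised at B3LYP-D3(BJ)/def2-SVP, whatever the level of its energy.

For the fluoro member the barrier at B3LYP-D3(BJ)/def2-SVP is 43.5 kcal/mol, for the (trimethylsilyl)methyl member it is 35.4 kcal/mol; the gap is 8.1 kcal/mol, and the lower barrier is the (trimethylsilyl)methyl member's.

At ωB97M-V/def2-TZVP, the fluoro member has a barrier of 50.0 kcal/mol and the (trimethylsilyl)methyl member one of 40.8 kcal/mol; the gap is 9.2 kcal/mol, and the lower barrier is the (trimethylsilyl)methyl member's.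

Set against B3LYP-D3(BJ)/def2-SVP, ωB97M-V/def2-TZVP moves the fluoro member's barrier by +6.5 kcal/mol and the (trimethylsilyl)methyl member's by +5.4 kcal/mol; the gap, the (trimethylsilyl)methyl member's barrier less the fluoro member's, goes from -8.1 kcal/mol to -9.2 kcal/mol: a move of 1.1 kcal/mol.

With 202 pairs of 157 reactions of this class counted, a gap moves by 0.4 kcal/mol in the median where a barrier moves by 5.6 kcal/mol (sizes alone), and by 0.9 kcal/mol or less in eight pairs of ten; 95 of the pairs have a gap that is called at B3LYP-D3(BJ)/def2-SVP: at ωB97M-V/def2-TZVP the order is kept in 73 of these, turned round in none and too close to call in 22; the class's count takes in this pair too.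

Turning to a further pair of the class, the estimate of the gap at ωB97M-V/def2-TZVP is the gap at B3LYP-D3(BJ)/def2-SVP, to within 0.9 kcal/mol in eight cases of ten; the barriers themselves move at least twice as far: 5.6 kcal/mol in the median against 0.4 kcal/mol; these numbers leave aside how near either level comes to the truth.

With 1.1 kcal/mol, the move of this pair's gap lies beyond the allowance of 0.9 kcal/mol; and the order stands: the lower barrier is the (trimethylsilyl)methyl member's at B3LYP-D3(BJ)/def2-SVP and at ωB97M-V/def2-TZVP.

How often such an estimate holds was counted on some computed cases of the class; for further cases it may hold less often.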